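The forecaster saw the drawn structures and the list of bonds that change, and it saw no number from the calculation. Partner A is `C/[N:7]=[N+:2](\C)[N-:9]C(C)=O`, which bears N2, N7 and N9, and partner B is `C[C:5]#[C:8]C`, which bears C5 and C8. In partner A three nitrogens stand in a row. N9 carries the acetyl group and the formal negative charge, N2 in the middle carries a methyl group and the formal positive charge, and N7 carries a methyl group. In partner B a triple bond joins C5 and C8, and each of these carbons carries a methyl group. N7-C5 and N9-C8 form in the same step, and a five-membered ring closes.

The forecaster reasoned that the acetyl group would spread the negative charge of N9 onto its oxygen and make that end the weaker attacker. It reasoned that N7 would be the stronger end with only a methyl group on it. The forecaster concluded that all the imbalance would come from partner A. It expected N7-C5 to be the more developed bond at the transition state. It expected N9-C8 to trail and to stand the longer of the two, and it guessed a length for each. The forecaster argued that partner A should be reactive toward partner B. It expected the two methyl groups of partner B to cost something as the ends bend, and it expected the acetyl group to weaken partner A as a giver of electrons. From this it guessed a barrier above the complex of the two partners. The forecaster expected a strongly exothermic reaction, and it judged that the bond shortening at the transition state would make that point central.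

The optimised structure at the saddle point has N7-C5 measuring 2.17 Å at the transition state. The forecast of 2.15 Å for N7-C5 was 0.02 Å too short, which counts as a hit. At the acetyl end the structure has N9-C8 measuring 2.21 Å. The forecast of 2.35 Å for N9-C8 was 0.14 Å too long, which counts as a hit. For scale, the same two bonds end up as N7-C5 measuring 1.42 Å at the product end of the path and N9-C8 measuring 1.45 Å.

Lengths are one measure and bonding is another, and here bond orders are Wiberg bond orders in the IAO basis and charges are IAO charges, at B3LYP-D3(BJ)/def2-SVP. On that second measure the saddle point has N7-C5 with a bond order of 0.32 at the transition state and N9-C8 with a bond order of 0.28. The bonds already in place show up as C5-C8 with a bond order of 2.42, N7-N2 with a bond order of 1.32 and N2-N9 with a bond order of 1.24. The two forming bonds have made 29% of their change in bond order on average. As for the look of the transition state, the blind forecast that the transition state would be central does not hold: this is an early transition state. The path has a single stage, and along the path N7-C5 and N9-C8 change together. The saddle point carries a synchronicity of 0.96 at the transition state.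

Between the partners, partner B has given up 0.05 e of charge at the transition state, and partner A has taken up 0.05 e of charge at the transition state. On the orbital side, the gap from the HOMO of partner B to the LUMO of partner A at B3LYP-D3(BJ)/def2-SVP, 5.0 eV, is smaller than the gap from the HOMO of partner A to the LUMO of partner B at B3LYP-D3(BJ)/def2-SVP, 7.9 eV.

Next comes the cost of reaching this point. Unless something else is named, an energy here is an enthalpy at ωB97M-V/def2-TZVP on geometries from B3LYP-D3(BJ)/def2-SVP in the gas phase, and a barrier is counted from the complex of the two partners. For bending the two partners, the electronic distortion energy of partner A at B3LYP-D3(BJ)/def2-SVP in the gas phase, 12.4 kcal/mol, and that of partner B, 12.3 kcal/mol, are about the same. Set against this is an electronic interaction energy of -17.4 kcal/mol between the two distorted partners at the transition state at B3LYP-D3(BJ)/def2-SVP in the gas phase. The full step carries a reaction energy in enthalpy between the minima at the two ends of the path at ωB97M-V/def2-TZVP//B3LYP-D3(BJ)/def2-SVP in the gas phase that comes to -50.5 kcal/mol. A first figure for the climb is a 7.2 kcal/mol barrier in electronic energy above the separated molecules at B3LYP-D3(BJ)/def2-SVP in the gas phase. The main figure for the step is an 18.2 kcal/mol barrier in enthalpy above the complex of the two partners at ωB97M-V/def2-TZVP//B3LYP-D3(BJ)/def2-SVP in the gas phase. The blind forecast of 19.0 kcal/mol for the barrier in enthalpy above the complex of the two partners at ωB97M-V/def2-TZVP//B3LYP-D3(BJ)/def2-SVP in the gas phase was 0.8 kcal/mol too high, which counts as a hit.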